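The bonds at stake in `C[N:4]1[CH2:8][C@@:6](C)(C2CCC2)[C:3]1=O>>C[N:4]=[C:3]=O.C[C:6](C1CCC1)=[CH2:8]` are C6-C3 and C8-N4, which break; C6-C8 rises to a double bond, and N4-C3 rises to a double bond. As drawn, from left to right, this step is a [2+2] cycloreversion of a beta-lactam to an alkene and an isocyanate.

The reactant, `C[N:4]1[CH2:8][C@@:6](C)(C2CCC2)[C:3]1=O`, is a four-membered ring. Its atoms carry different groups. C6 is a quaternary carbon: besides its two ring neighbours it bears a methyl group and a cyclobutyl ring. C8 is a methylene carbon lying between C6 and N4. N4 carries a methyl group, and C3 is the carbonyl carbon. Cutting the ring across its two opposite bonds leaves two pieces. N4 and C3 depart with the oxygen and the methyl group as `CN=C=O`, while C6 and C8 depart with the remaining substituents as `C=C(C)C1CCC1`.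

In what follows, the charges are IAO charges and the bond orders are of Wiberg's kind, in the IAO basis. The structures leave several matters open. Do the two ring bonds part in a single event, or does an intermediate lie between them? Which of them has come further at the saddle point? Where does that saddle point lie between the ring and the two fragments? Does charge gather on any ring atom? And how high is the climb?

On the first matter, along the path the bonds change in one stage. The intact ring has C6-C3 at 1.55 Å at the reactant end of the path and C8-N4 at 1.46 Å. The saddle point carries a single imaginary frequency of 621i cm-1 and has 1.90 Å for C6-C3 and 2.24 Å for C8-N4 at the transition state.

Which bond has come further? The bond order of C8-N4 at the transition state, 0.22, is smaller than that of C6-C3, 0.44. In terms of progress, C6-C3 stands at 51% of its change in bond order at the transition state, whereas C8-N4 stands at 78% of its change in bond order. Along the path C6-C3 lags behind C8-N4. The two remaining ring bonds show a bond order of 1.36 for C6-C8 at the transition state and a bond order of 1.56 for N4-C3.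

What, then, is the motion across the saddle point made of? Of the stretching of the two breaking bonds in the imaginary mode, C6-C3 makes up 81%.

As for the position of the saddle point, the two breaking bonds have made 64% of their change in bond order on average at the transition state, and the transition state is late.

The ring nitrogen is the atom to watch for charge, and it shows a charge of -0.19 e on N4 at the reactant end of the path and then a charge of -0.42 e on N4 at the transition state.

That leaves the energy. The level is B3LYP-D3(BJ)/def2-SVP in the gas phase, the energies are given in free energy (low modes after Grimme, 1 M) and a barrier is counted from the minimum at the reactant end of the path, unless something else is named. The calculation gives a barrier that comes to 54.3 kcal/mol in free energy (low modes after Grimme, 1 M) above the minimum at the reactant end of the path at B3LYP-D3(BJ)/def2-SVP in the gas phase. The step ends with a reaction energy of 6.6 kcal/mol in free energy (low modes after Grimme, 1 M) between the minima at the two ends of the path at B3LYP-D3(BJ)/def2-SVP in the gas phase.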